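`O=[CH:1][C:3](O)(O)[OH:5]`

How does this molecule come apart into two smaller ones, and how high is the climb on the way?

Let us take it slowly and begin with the drawing. C3 carries three oxygens: two hydroxyl groups and O5, which bears H5. Right next to C3 sits C1, a formyl carbon with its doubly bonded oxygen and its own hydrogen. So C3 and C1 are joined by a single bond, and O5 and C1 both lie one bond away from C3. The reaction as drawn is `O=[CH:1][C:3](O)(O)[OH:5]>>O[C:3](O)=[O:5].O=[CH2:1]`.

Now read the two sides against each other. On the right, `[O:5]=[C:3](O)O` keeps C3 with its two hydroxyl groups and O5, and `[CH2:1]=O` keeps C1 with its oxygen, its own hydrogen and the former H5. C1-H5 forms, O5-H5 breaks and C3-C1 breaks, and C3-O5 rises to a double bond. The reacting atoms C3, O5, H5 and C1 form a ring of four atoms at the transition state.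

What would one expect from these structures alone? The forecaster reasoned that orbitals in a ring of four atoms would overlap poorly and that this would cost energy. It expected the hydroxyl groups on C3 to help somewhat by weakening C3-C1. It reasoned that O5-H5 would change before C1-H5, with C3-C1 trailing. It judged that the oxygen and the formyl carbon would have comparable affinity for H5, so the transition state should be central. It expected two stages along the path, with H5 crossing at the saddle and the carbon-carbon separation coming on the way down.

Now for the calculation. The level is B3LYP-D3(BJ)/def2-SVP in the gas phase and the energies are given in electronic energy, unless something else is named; a barrier is counted from the minimum at the reactant end of the path. By bond order is meant the Wiberg bond order in the IAO basis.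

Watch H5 between C1 and O5, and keep C3-C1 in view: at 1% of the stretch of the path in which the bonds change the electronic energy at B3LYP-D3(BJ)/def2-SVP in the gas phase is 33.1 kcal/mol above the minimum at the reactant end of the path, with C1-H5 at 1.66 Å (bond order 0.05), O5-H5 at 0.98 Å (0.80), C3-C1 at 1.58 Å (0.86).

Where does the transition state lie? The transition state comes at 38% of the stretch of the path in which the bonds change. The blind forecast that the transition state would be central holds: judged by how far the bond changes have come at the transition state, 53% on average (under 40% early, over 60% late), the transition state is central; the per cent of the stretch says where it lies on the way, which is another measure.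

How high is that saddle? The calculation finds a barrier in electronic energy above the minimum at the reactant end of the path at ωB97M-V/def2-TZVP//B3LYP-D3(BJ)/def2-SVP in the gas phase that comes to 96.0 kcal/mol. Next to it stands a barrier in electronic energy above the minimum at the reactant end of the path at B3LYP-D3(BJ)/def2-SVP in the gas phase that comes to 89.8 kcal/mol. The blind forecast of 50.0 kcal/mol for the barrier in electronic energy above the minimum at the reactant end of the path at B3LYP-D3(BJ)/def2-SVP in the gas phase came out 39.8 kcal/mol too low.

Do the bonds change together or one after the other? Along the path O5-H5 changes before C3-C1. In numbers, O5-H5 is half changed at 30% of the stretch of the path in which the bonds change, and C3-C1 is half changed at 52% of that stretch. Now the pair of bonds at H5. The blind forecast that O5-H5 would change before C1-H5 along the path stays open: the calculation does not settle it. As for the shape of the path, the forecast that the path would run in two stages does not hold: along the path the bonds change in one stage.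

Look once more at H5 and at C3-C1: at 92% of the stretch of the path in which the bonds change the electronic energy at B3LYP-D3(BJ)/def2-SVP in the gas phase is 33.9 kcal/mol above the minimum at the reactant end of the path, with C1-H5 at 1.10 Å (bond order 0.89), O5-H5 at 1.97 Å (0.00), C3-C1 at 1.99 Å (0.15). At 92% of that stretch the path is not yet at its end: the energy there lies 49.9 kcal/mol above the minimum at the product end of the path. The calculation gives a reaction energy of -16.0 kcal/mol in electronic energy between the minima at the two ends of the path at B3LYP-D3(BJ)/def2-SVP in the gas phase.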